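The reaction as drawn is `c1(c2c(n([C@H]3[C@H](O)[C@@H]([C@@H](/C=C/[CH:8]=[CH:2]/C(=O)OCC)O3)O)cn2)ncn1)N.[cH:9]1[cH:4][cH:3][cH:5]o1>>C(OCC)(=O)[C@H:2]1[C@H:8](/C=C/[C@H]2O[C@@H](n3c4ncnc(N)c4nc3)[C@H](O)[C@@H]2O)[C@@H:9]2[CH:4]=[CH:3][C@H:5]1O2`. What can be read off before any calculation? C2 carries the ethyl ester group and one hydrogen. C8 carries one hydrogen and a second alkene, and that alkene is attached to an oxygen ring bearing two hydroxyl groups and a fused nitrogen ring system. The two carbons of the reacting alkene thus carry different groups. In the furan, C9 and C5 are the carbons bonded to the ring oxygen, and each carries one hydrogen. C4 and C3 lie between them.

In kind, the step is a Diels-Alder reaction.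

Which bonds have to change? C8-C9 forms and C2-C5 forms. C2-C8 drops to a single bond, C9-C4 and C3-C5 drop to single bonds, and C4-C3 becomes double. In the product the ring oxygen bridges C9 and C5. The drawing leaves several questions open. Do the unlike groups on C2 and C8 go with unlike new bonds at the transition state? Does charge pass between the partners, and in which direction? What does the step cost, and what does it return?

Begin with the distances. C2-C5 at the transition state, 2.11 Å, is longer than C8-C9, 2.07 Å. For scale, the calculation yields C8-C9 of length 1.56 Å at the product end and C2-C5 measuring 1.56 Å in the path's last minimum.

Are distances enough? A careful reader also wants to know how much bonding each contact carries. Here the charges and the Wiberg bond orders are from GFN2-xTB. The new contacts show a bond order of 0.39 for C8-C9 at the saddle point and a bond order of 0.37 for C2-C5. What of the bonds already present in the reactants? The alkene of the substrate has a bond order of 1.37 for C2-C8 in the transition structure. The furan ring shows a bond order of 1.28 for C9-C4, a bond order of 1.29 for C3-C5 and a bond order of 1.58 for C4-C3.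

Now the question of direction, which the drawing cannot answer. The furan has given up electron density at the transition state, and the substrate has taken up electron density at the saddle point.

That leaves the energies, and two things have to be known: how high is the barrier, and how do the two sides compare?

Both energies and geometries were computed with OrbMol v2 (a neural network potential). The potential mimics ωB97M-V with def2-TZVPD. Geometries and energies both carry a correction from a small network trained on similar steps at the potential's target DFT level. Here the scale is gas-phase electronic energy, from the separate molecules. The computation yields a barrier that comes to 21.6 kcal/mol. It also finds a reaction energy that comes to -11.6 kcal/mol between the separate, relaxed molecules of both sides. The barrier comes from one initial conformer. The carbonyl group on the alkene lies away from the diene (exo), and the other approach is not told here.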